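`C=[C:5]=[C:8](C)[CH:1](N)[O:6]C`

The bonds to make and break sit on the labelled atoms C5, O6 and C1 of `C=[C:5]=[C:8](C)[CH:1](N)[O:6]C>>C=[C:5]([O:6]C)/[C:8](C)=[CH:1]\N`. The steps of one class all share one pattern of changing bonds between the same elements; in this step a carbon-oxygen bond forms, a carbon-oxygen bond breaks, a carbon-carbon single bond becomes a double bond and a carbon-carbon double bond becomes a single bond; the members are steps that start from one molecule, taken from two public data sets and computed anew. Membership goes by the changing bonds and by which of them share an atom, not by what else the molecule bears; the largest member has 10 non-hydrogen atoms.

The starting molecule is an allene: a methylene end is double-bonded to C5, and C5 is double-bonded to C8. C8 bears a methyl group and a single bond to C1. C1 bears one hydrogen, an amino group and a methoxy group attached through O6. C5 bears no hydrogen and no group besides its two double bonds. To reach the product the methoxy group has to pass from C1 to C5, so C5-O6 forms and C1-O6 breaks in the same step. At the saddle point, C1, C8, C5 and O6 make up a ring of four atoms. In the same step, C5-C8 drops to a single bond and C8-C1 rises to a double bond. The product is a diene with the methoxy group on C5, and the amino group on C1 stands on the same side of the new C8-C1 double bond as C5.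

Counted from the minimum at the reactant end of the path: electronic energies, gas phase, geometries from B3LYP-D3(BJ)/def2-SVP throughout. At M06-2X/def2-TZVP this step's barrier is 54.5 kcal/mol, at ωB97M-V/def2-TZVP 50.9 kcal/mol: a move by -3.6 kcal/mol. In its class, 302 steps computed alike, the same change comes to -3.6 kcal/mol in the median and to between -4.7 kcal/mol and -2.9 kcal/mol in eight of ten: this step lies inside that span. The barrier at ωB97M-V/def2-TZVP of a next step computed alike is estimated by its barrier at M06-2X/def2-TZVP with the class's median added, give or take 1.1 kcal/mol: in the class itself that held for eight of ten or more of the steps. On this step itself the barrier at M06-2X/def2-TZVP lies 3.6 kcal/mol from the one at ωB97M-V/def2-TZVP; the median added brings it to 50.9 kcal/mol, 0.0 kcal/mol away: within the allowance. This step is itself among the 302 steps counted.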